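Take a look at the groups on the reacting atoms, as this reaction draws them: `O=[C:8]=[C:6](OC(F)(F)F)OC(F)(F)F.FC(F)(F)[C:4]#[CH:2]>>O=[C:8]1[C:6](OC(F)(F)F)(OC(F)(F)F)[C:4](C(F)(F)F)=[CH:2]1`. As drawn, from left to right, this step is a [2+2] cycloaddition of a ketene with an alkyne to a cyclobutenone.

What sits on the ketene, `O=[C:8]=[C:6](OC(F)(F)F)OC(F)(F)F`? Its terminal carbon C6 bears two trifluoromethoxy groups, each bound through its oxygen, and its central carbon C8 bears the ketene oxygen. And the alkyne, `[CH:2]#[C:4]C(F)(F)F`? It is a terminal alkyne: C2 carries a hydrogen, and C4 carries a trifluoromethyl group.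

Which bonds change? C6-C4 forms, joining the carbon with the two trifluoromethoxy groups to the carbon with the trifluoromethyl group. C8-C2 forms, joining the carbon with the oxygen to the carbon with the hydrogen. C6-C8, a double bond in the ketene, drops to a single bond. C2-C4, a triple bond in the alkyne, is drawn as a double bond on the right.

What is new in the product, `O=[C:8]1[CH:2]=[C:4](C(F)(F)F)[C:6]1(OC(F)(F)F)OC(F)(F)F`? You now have a four-membered ring of carbons. C8 has become a ring carbonyl carbon, C6 a ring carbon with four single bonds, and C4 and C2 share the double bond of the ring.

Counted from the separated molecules: electronic energies, gas phase, geometries from B3LYP-D3(BJ)/def2-SVP throughout. The barrier of this step: 22.7 kcal/mol at M06-2X/def2-TZVP; 21.9 kcal/mol at ωB97M-V/def2-TZVP; the move, -0.8 kcal/mol. Its class, 102 steps computed alike, has a median of -0.8 kcal/mol for that change, with eight of ten from -1.5 kcal/mol to 0.0 kcal/mol: this step lies inside that span. For a next step computed alike expect the barrier at ωB97M-V/def2-TZVP within 0.8 kcal/mol of its barrier at M06-2X/def2-TZVP plus the class's median: among the steps counted the allowance covered eight of ten or more. Taken as it is, this step's barrier at M06-2X/def2-TZVP misses the one at ωB97M-V/def2-TZVP by 0.8 kcal/mol; counting the median in, the sum is 21.9 kcal/mol, the distance 0.0 kcal/mol: within the allowance. This step is one of the 102 steps counted.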